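Given `COC[C:2]1=[CH:8][CH:5]=[CH:1][C@@H:6]1[B:9](OC)OC>>COC[C@@:2]1([B:9](OC)OC)[CH:8]=[CH:5][CH:1]=[CH:6]1`, with B9-C2 to be made and B9-C6 to be broken, what does the step do to the ring, and what does the calculation give for its barrier? As drawn, from left to right, this step is a [1,5]-sigmatropic shift of a boryl group around a cyclopentadiene ring. The reactant is a cyclopentadiene, a five-membered carbon ring with two double bonds. Its ring runs C2, C8, C5, C1, C6, and the double bonds are C2-C8 and C5-C1. C6 is the saturated ring atom: it bears a hydrogen and B9, a boron with two methoxy groups. C2, its neighbour in the ring, bears a methoxymethyl group, and C8, C5 and C1 bear one hydrogen each. In the product `COC[C:2]1([B:9](OC)OC)[CH:8]=[CH:5][CH:1]=[CH:6]1`, C2 is the saturated ring atom: through the new B9-C2 bond it bears the boron group beside the methoxymethyl group. With B9-C6 lost, C6 bears its hydrogen alone. C6-C1 rises to a double bond and C8-C5 rises to a double bond, while C2-C8 drops to a single bond and C5-C1 drops to a single bond. Gas phase, electronic energies, barriers from the reactant at its lowest located minimum; the geometries come from B3LYP-D3(BJ)/def2-SVP. This step's barrier reads 18.7 kcal/mol at B3LYP/def2-SVP and 17.9 kcal/mol at B3LYP-D3(BJ)/def2-SVP, a move by -0.8 kcal/mol. For that change the class's median is 0.0 kcal/mol over 61 steps computed alike; eight of ten lie between -0.9 kcal/mol and +0.8 kcal/mol; this step lies inside that span. In the median the class hardly moves, by 0.0 kcal/mol: what matters is the allowance; take the barrier at B3LYP/def2-SVP of a next step computed alike and add the median of its class; the barrier at B3LYP-D3(BJ)/def2-SVP should lie within 0.9 kcal/mol of that: in the class itself that held for eight of ten or more of the steps. With nothing added this step's barrier at B3LYP/def2-SVP lies 0.8 kcal/mol from the one at B3LYP-D3(BJ)/def2-SVP; the class's median brings it to 18.7 kcal/mol, which is 0.8 kcal/mol off: within the allowance. The 61 steps counted include this step.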